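As someone who makes molecules, I start from the drawing: `C[C:9]#[C:8]C.COc1ccc([S:1][OH:2])cc1>>COc1ccc([S@@:1](/[C:8](C)=[CH:9]/C)=[O:2])cc1`. On the left, the alkyne `C[C:9]#[C:8]C` carries one methyl group on C8 and one on C9, so its two ends bear the same group. The other starting molecule, `COc1ccc([S:1][OH:2])cc1`, has S1 bonded to an aromatic ring with a methoxy group at the opposite ring position. S1 is also bonded to O2, and O2 carries H2.

On the right, S1 holds the ring, O2 and C8. C8 still has its methyl group, and C9 has its methyl group and now bears the former H2. Two bonds form, C9-H2 and C8-S1, and one breaks, O2-H2. C9-C8 is drawn as a triple bond on the left and a double bond on the right. The sulfur-oxygen link is drawn single on the left and double on the right.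

As drawn, from left to right, this step is a syn addition of a sulfenic acid to an alkyne over five centres, giving the vinyl sulfoxide.

Anyone planning this step wants to know the height of its barrier. How high is it? And how far does that number move when the energy is worked out at another level? The saddle point and the minima on both sides were optimised at B3LYP-D3(BJ)/def2-SVP, and each other level here is a single point on those geometries. Energies are given in electronic energy at B3LYP-D3(BJ)/def2-SVP in the gas phase, unless something else is named, and a barrier is counted from the separated molecules.

Four single points make up the comparison, and the shifts come ahead of the barriers. Begin with the first of them. Going from B3LYP-D3(BJ)/def2-SVP to B3LYP/6-31G(d)//B3LYP-D3(BJ)/def2-SVP, in electronic energy in the gas phase, raises the barrier, counted from the separated molecules, by 7.1 kcal/mol. The second single point uses another functional and another basis set. Going from B3LYP-D3(BJ)/def2-SVP to M06-2X/6-311+G(d,p)//B3LYP-D3(BJ)/def2-SVP, in electronic energy in the gas phase, raises the barrier, counted from the separated molecules, by 9.1 kcal/mol. Now the third. Going from B3LYP-D3(BJ)/def2-SVP to PBE0-D3(BJ)/def2-SVP//B3LYP-D3(BJ)/def2-SVP, in electronic energy in the gas phase, lowers the barrier, counted from the separated molecules, by 2.0 kcal/mol. The fourth keeps the functional of the third and puts it on another basis set. Going from B3LYP-D3(BJ)/def2-SVP to PBE0-D3(BJ)/def2-TZVP//B3LYP-D3(BJ)/def2-SVP, in electronic energy in the gas phase, lowers the barrier, counted from the separated molecules, by 1.2 kcal/mol.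

And the barriers themselves, level by level? With the saddle point and the minima on both sides kept as optimised at B3LYP-D3(BJ)/def2-SVP, the barrier in electronic energy above the separated molecules in the gas phase comes to 9.5 kcal/mol at B3LYP-D3(BJ)/def2-SVP, 16.6 kcal/mol at B3LYP/6-31G(d), 18.6 kcal/mol at M06-2X/6-311+G(d,p), 7.5 kcal/mol at PBE0-D3(BJ)/def2-SVP and 8.3 kcal/mol at PBE0-D3(BJ)/def2-TZVP.

Now the two ends of the arrow. What energy separates the relaxed starting molecules from the relaxed vinyl sulfoxide `C/C=C(\C)[S@@](=O)c1ccc(OC)cc1`? For the level of the geometries, the calculation has a reaction energy in electronic energy between the separate, relaxed molecules of the two sides at B3LYP-D3(BJ)/def2-SVP in the gas phase that comes to -22.7 kcal/mol. Then comes a reaction energy in electronic energy between the separate, relaxed molecules of the two sides at B3LYP/6-31G(d)//B3LYP-D3(BJ)/def2-SVP in the gas phase that comes to -19.7 kcal/mol. The next single point gives a reaction energy in electronic energy between the separate, relaxed molecules of the two sides at M06-2X/6-311+G(d,p)//B3LYP-D3(BJ)/def2-SVP in the gas phase that comes to -17.3 kcal/mol. For the last two levels, the step shows a reaction energy in electronic energy between the separate, relaxed molecules of the two sides at PBE0-D3(BJ)/def2-SVP//B3LYP-D3(BJ)/def2-SVP in the gas phase that comes to -26.8 kcal/mol and a reaction energy in electronic energy between the separate, relaxed molecules of the two sides at PBE0-D3(BJ)/def2-TZVP//B3LYP-D3(BJ)/def2-SVP in the gas phase that comes to -33.1 kcal/mol. Outside that comparison, ωB97M-V/def2-TZVP, which benchmarks usually find more accurate, gives this step a barrier of 15.6 kcal/mol and a reaction energy of -27.6 kcal/mol on the same geometries.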